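The alkyne `COC(=O)[C:3]#[C:6]c1ccccc1` carries the ester group on C3 and the phenyl ring on C6. Its partner `[CH2:8]=[S+:9][O-:7]` has a methylene end, C8, and an oxygen end, O7, with sulfur S9 between them; S9 bears a formal positive charge and O7 a formal negative one. The product is `COC(=O)[C:3]1=[C:6](c2ccccc2)[CH2:8][S:9][O:7]1`.

As drawn, from left to right, this step is a 1,3-dipolar cycloaddition of a sulfine (a thiocarbonyl oxide) to an alkyne.

What stands on the product side? One molecule, with a ring that holds C3, C6, C8, S9 and O7.

Which bonds are new there? Two form. C8-C6 joins the methylene carbon to the alkyne carbon with the phenyl ring, and O7-C3 joins the oxygen to the alkyne carbon with the ester group.

Which bonds are gone? As drawn, no pair of bonded atoms comes apart; the changes lie in bond multiplicity. C8-S9, a double bond in the partner, drops to a single bond. C3-C6, a triple bond in the alkyne, is drawn as a double bond in the ring.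

What happens to the formal charges of the partner? The product is drawn with none, and S9 and O7 are both neutral there.

Throughout this class two molecules become one; the geometries, the harmonic frequencies and the energies all come from one level, B3LYP-D3(BJ)/def2-SVP in the gas phase; a reaction energy here is the product side's energy less the reactant side's, taken between the separate, relaxed molecules of the two sides. The electronic reaction energy of this step, -61.6 kcal/mol, becomes -57.4 kcal/mol with zero-point energy: the correction amounts to +4.2 kcal/mol. Every vibration keeps some energy even at absolute zero, its zero-point energy; two molecules end as one, so free motion has turned into further vibrations, and the product side holds more zero-point energy. For the 22,029 computed steps of whatever class in which two molecules become one, the largest with 28 non-hydrogen atoms, around a median of +4.5 kcal/mol, four in five of the corrections lie from +3.4 kcal/mol to +5.6 kcal/mol; for a similar step of a class not counted here: add 4.5 kcal/mol to its electronic reaction energy; margin 1.1 kcal/mol. That count is mostly of cycloadditions, though, and a whole class of any kind can lie outside its margin. Counting this class alone, 679 steps give a median correction of +4.3 kcal/mol, four in five between +3.8 kcal/mol and +4.8 kcal/mol; the step told here stands inside that range. With the class known, add 4.3 kcal/mol to a further step's electronic reaction energy to get the one with zero-point energy, with a margin of 0.5 kcal/mol (how far that range reaches from its median); neither margin says how accurate a reaction energy is at this level: each measures the spread of the correction. For this step the count of molecules alone leads to -57.1 kcal/mol, the calculation to -57.4 kcal/mol: a gap of 0.3 kcal/mol, inside the count's margin of 1.1 kcal/mol. The class's rule, worked likewise: -61.6 kcal/mol plus 4.3 kcal/mol gives -57.3 kcal/mol, 0.1 kcal/mol from the computed -57.4 kcal/mol, inside the class's margin of 0.5 kcal/mol; of the two the class's rule lands nearer. The def2-SVP basis is too small for the bonds of oxidised sulfur. On the same geometries the more reliable ωB97M-V/def2-TZVP gives this step an electronic reaction energy of -49.2 kcal/mol.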